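The question is what happens in the step `[c:4]1cc(cc(O)c1OC[CH:6]=[CH2:5])C#CC[C@H](O[C@H]1[C@H](O)[C@@H](O)[C@@H]([C@@H](CO)O1)O)[C@@H](c1ccc(O)c(O)c1)O>>c1c(ccc(O)c1O)[C@H]([C@H](CC#Cc1c[c:4]2c(OC[C@@H:6]2[CH2:5])c(O)c1)O[C@H]1[C@@H]([C@H]([C@@H]([C@H](O1)CO)O)O)O)O`: which bonds change, how long is the forming bond at the transition state, and how high is the barrier?

As drawn, C4 is a ring carbon bearing the unpaired electron, and its neighbour in the ring bears the ether oxygen of the allyl group. C6 is the inner alkene carbon, joined to the methylene on that oxygen, and C5 is the terminal alkene carbon. One bond forms, C6-C4, and C5-C6 becomes single. In the product the unpaired electron stands on C5. Read left to right, the step is a five-membered ring closure by an aryl radical on an allyl group.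

From the structures one would expect a very reactive aryl radical, since its unpaired electron would have no delocalization to lose. The forecaster reasoned that trading a weak alkene pi bond for a strong carbon-carbon bond would release much energy, so the transition state should be early and the barrier small. The short tether should add some cost, but the forecaster judged that cost to be small. The forecaster reasoned that an early transition state would leave the forming bond long, and that the ring constraint would pull it somewhat shorter than in an intermolecular addition.

The optimised transition state has C6-C4 of length 2.32 Å at the transition state and a C5-C6 distance of 1.34 Å at the transition state. For comparison, the reactant has C5-C6 measuring 1.32 Å at the reactant end of the path. The product has C5-C6 of length 1.48 Å in the path's last minimum and a C6-C4 distance of 1.52 Å at the product end of the path. The blind guess of 2.27 Å for C6-C4 at the transition state lay 0.05 Å too short.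

How high is the barrier? The source of both geometries and energies is OrbMol v2, a neural network potential. Gas-phase electronic energy is meant, measured from the path's first minimum. This step has a barrier of 2.5 kcal/mol. Its energy balance is a -33.6 kcal/mol reaction energy, between the minima at either end. On the height of the climb: the blind guess of 6.0 kcal/mol for the barrier was 3.5 kcal/mol too high. The barrier rests on one initial conformer. The potential mimics ωB97M-V/def2-TZVPD.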